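The ester `[CH3:4][C@H:1]([O:3][CH:2]=[O:8])c1ccoc1` has a furan ring on C1, a formate group bound through O3 on the same carbon, and a methyl group, C4, next to it. The formate carbon C2 carries the carbonyl oxygen O8. The step as drawn is `c1cc([C@H:1]([CH3:4])[O:3][CH:2]=[O:8])co1>>c1cc([CH:1]=[CH2:4])co1.[O:3]=[CH:2][OH:8]`.

As drawn, from left to right, this step is an ester pyrolysis (syn elimination of an acid from a carboxylic or carbonic ester).

H4-C4 breaks, H4-O8 forms and C1-O3 breaks. C4-C1 rises to a double bond, O3-C2 rises to a double bond, and C2-O8 drops to a single bond. At the transition state the reacting atoms form a ring of six atoms.

The forecaster expected C1 to develop carbocation character as C1-O3 stretches. It expected the acid fragment to develop carboxylate character. The forecaster reasoned that the furan ring would stabilize the transition state by conjugation with that positive charge. The forecaster judged that the unactivated methyl carbon C4 would give the hydrogen transfer no special help. The formate should likewise add no extra stabilization to the carboxylate fragment. The barrier was expected to lie a little below that of a plain secondary alkyl acetate. The forecaster reasoned that the new O8-H4 bond and the new double bond would only partly repay the loss of the C4-H4 bond and a strong carbon-oxygen single bond. Conjugation of the new vinyl group with the furan ring should trim that cost somewhat. The forecaster concluded that the reaction energy would be uphill on electronic energy alone.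

From here on, the level is ωB97M-V/def2-TZVP//B3LYP-D3(BJ)/def2-SVP in the gas phase and the energies are given in electronic energy, unless something else is named; a barrier is counted from the reactant at its lowest located minimum. The climb to the saddle point comes out as a 47.9 kcal/mol barrier in electronic energy above the reactant at its lowest located minimum at ωB97M-V/def2-TZVP//B3LYP-D3(BJ)/def2-SVP in the gas phase. The blind forecast of 42.0 kcal/mol for the barrier in electronic energy above the reactant at its lowest located minimum at ωB97M-V/def2-TZVP//B3LYP-D3(BJ)/def2-SVP in the gas phase came out 5.9 kcal/mol too low.

The bare electronic energy is the first rung of a ladder of quantities for one and the same saddle point. The next rung brings a 43.4 kcal/mol barrier in electronic energy with zero-point energy above the reactant at its lowest located minimum at ωB97M-V/def2-TZVP//B3LYP-D3(BJ)/def2-SVP in the gas phase.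

The enthalpy of activation is the heat content of the saddle point minus that of the reactant, with vibrational and thermal energy included at constant pressure. The calculation has a 43.6 kcal/mol barrier in enthalpy above the reactant at its lowest located minimum at ωB97M-V/def2-TZVP//B3LYP-D3(BJ)/def2-SVP in the gas phase.

Free energy comes next, where the harmonic treatment yields a 42.7 kcal/mol barrier in free energy (harmonic, 1 atm) above the reactant at its lowest located minimum at ωB97M-V/def2-TZVP//B3LYP-D3(BJ)/def2-SVP in the gas phase. Treating the low modes after Grimme yields a 43.1 kcal/mol barrier in free energy (low modes after Grimme, 1 atm) above the reactant at its lowest located minimum at ωB97M-V/def2-TZVP//B3LYP-D3(BJ)/def2-SVP in the gas phase. The standard state is the last rung, and it brings a 42.7 kcal/mol barrier in free energy (harmonic, 1 M) above the reactant at its lowest located minimum at ωB97M-V/def2-TZVP//B3LYP-D3(BJ)/def2-SVP in the gas phase and a 43.1 kcal/mol barrier in free energy (low modes after Grimme, 1 M) above the reactant at its lowest located minimum at ωB97M-V/def2-TZVP//B3LYP-D3(BJ)/def2-SVP in the gas phase.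

What remains is where the step leads. The path ends with a 9.4 kcal/mol reaction energy in electronic energy between the minima at the two ends of the path at ωB97M-V/def2-TZVP//B3LYP-D3(BJ)/def2-SVP in the gas phase. It also carries an 8.7 kcal/mol reaction energy in electronic energy between the minima at the two ends of the path at B3LYP-D3(BJ)/def2-SVP in the gas phase. The step reaches a 17.7 kcal/mol reaction energy in electronic energy between the separate, relaxed molecules of the two sides at ωB97M-V/def2-TZVP//B3LYP-D3(BJ)/def2-SVP in the gas phase. On the energy of the whole reaction, the blind forecast of 12.0 kcal/mol for the reaction energy in electronic energy between the separate, relaxed molecules of the two sides at ωB97M-V/def2-TZVP//B3LYP-D3(BJ)/def2-SVP in the gas phase came out 5.7 kcal/mol too low.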